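Let us put the two molecules side by side on the board. The forecaster thought of the carbon-containing molecule as a reluctant electrophile that would have to bend before anything could attach at its carbon. The forecaster reasoned that the attacking nitrogen should be a poor nucleophile, since its lone pair would be pulled toward two oxygens. It reasoned that turning a neutral nitrogen into a formally cationic one should cost energy, and that moving the proton through a small ring would cost energy as well. The forecaster concluded that the barrier should be high. The forecaster inferred that the transition state would be late. The forecaster pictured the nitrogen-carbon bond there as stretched only somewhat beyond its final length, and it expected the proton to sit near the oxygen that receives it.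

Now we read the drawings ourselves, and we name the players: partner A is `[O:5]=[N:7][OH:4]`, which bears H4, O4, O5 and N7, and partner B is `O=[C:6]=[O:1]`, which bears O1 and C6. Three bonds are at stake. N7-C6 forms, O1-H4 forms, and O4-H4 breaks. The atoms N7, C6, O1, H4 and O4 close a ring of five at the saddle point. In the product `O=[C:6]([OH:1])[N+:7](=[O:5])[O-:4]` the nitrogen carries a formal positive charge and O4 a formal negative one, while O1 now holds the hydrogen.

What does the ring look like at its highest point? We turn to the geometry, where the calculation gives N7-C6 at 1.81 Å and O1-H4 at 1.21 Å and O4-H4 at 1.24 Å at the transition state. For reference, the same calculation has N7-C6 measuring 1.60 Å at the product end of the path and O1-H4 measuring 0.99 Å. On the proton, we note that O1-H4 at the transition state, 1.21 Å, and O4-H4, 1.24 Å, are about the same.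

How far has each bond changed? We need a convention here: by bond order is meant the Wiberg bond order in the IAO basis, by charge the IAO charge, at B3LYP-D3(BJ)/def2-SVP. With that in hand, the calculation says that N7-C6 has covered 67% of the way to its product bond order at the transition state. For the proton's two bonds, O1-H4 has covered 55% of the way to its product bond order, and O4-H4 has covered 54% of the way to its product bond order. Over the whole set, the three forming and breaking bonds have made 59% of their change in bond order on average. The calculation also gives a synchronicity of 0.93 at the transition state, and along the path the bonds change in one stage.

Which way does charge move between the two molecules? According to the calculation, partner A has given up 0.19 e of charge at the transition state. On the nitrogen we find a charge of 0.22 e on N7 at the reactant end of the path and then a charge of 0.40 e on N7 at the transition state.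

Only now do we ask how high the saddle point lies. Our convention for energies: barriers are counted from the separated molecules; unless something else is named they are given in electronic energy, in the gas phase, at ωB97M-V/def2-TZVP//B3LYP-D3(BJ)/def2-SVP. The calculation then shows that the same saddle point gives a barrier in electronic energy above the separated molecules in the gas phase of 20.1 kcal/mol at B3LYP-D3(BJ)/def2-SVP, 27.2 kcal/mol at M06-2X/def2-TZVP and 28.3 kcal/mol at ωB97M-V/def2-TZVP.

We go through the guesses one at a time, starting with the geometry. On the heavy-atom bond, the blind forecast of 1.65 Å for N7-C6 at the transition state came out 0.16 Å too short. On the proton's new bond, the forecast of 1.15 Å for O1-H4 came out 0.06 Å too short, which counts as a hit. On where the saddle point sits along the path, the blind forecast that the transition state would be late does not hold: this is a central transition state. On the energy, the blind forecast of 48.0 kcal/mol for the barrier in electronic energy above the separated molecules at ωB97M-V/def2-TZVP//B3LYP-D3(BJ)/def2-SVP in the gas phase came out 19.7 kcal/mol too high.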